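`[OH:2][CH2:10][NH2:7].CN(C)[C:5](O)=[O:9]`

Two bonds have to be made in this step, H10-C5 and H2-O9, and two have to be broken, C10-H10 and O2-H2. Both hydrogens pass from `[NH2:7][CH2:10][OH:2]` to `CN(C)[C:5](=[O:9])O`: H10 leaves C10 for C5, and H2 leaves O2 for O9. C10-O2 rises to a double bond in `NC=O`, and C5-O9 drops to a single bond in `CN(C)C(O)O`.

The saddle point of this step was located at B3LYP-D3(BJ)/def2-SVP in gas phase, and the minima on both sides were optimised at that level too. At the saddle point, six of the seven named atoms form a ring, and a bond that changes only in its computed order, C10-N7, lies outside it. The two other levels discussed here, M06-2X/def2-TZVP and ωB97M-V/def2-TZVP, are single points on those geometries.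

Two questions are open for this one saddle point. What does each single point do to the barrier? And what energy does each level assign to the step as a whole?

For what comes next, barriers are counted from the separated molecules; unless something else is named they are given in electronic energy, in the gas phase, at B3LYP-D3(BJ)/def2-SVP. Taking the single points in turn, going from B3LYP-D3(BJ)/def2-SVP to M06-2X/def2-TZVP//B3LYP-D3(BJ)/def2-SVP, in electronic energy in the gas phase, raises the barrier, counted from the separated molecules, by 10.2 kcal/mol. Turning to the remaining level, going from B3LYP-D3(BJ)/def2-SVP to ωB97M-V/def2-TZVP//B3LYP-D3(BJ)/def2-SVP, in electronic energy in the gas phase, raises the barrier, counted from the separated molecules, by 10.3 kcal/mol.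

Those are differences, and the barriers themselves remain to be stated. How high does the saddle point stand at each level? In the calculation, with the saddle point and the minima on both sides kept as optimised at B3LYP-D3(BJ)/def2-SVP, the barrier in electronic energy above the separated molecules in the gas phase comes to 30.8 kcal/mol at B3LYP-D3(BJ)/def2-SVP, 41.1 kcal/mol at M06-2X/def2-TZVP and 41.2 kcal/mol at ωB97M-V/def2-TZVP.

Now the two sides of the step, with the saddle point left aside. The step carries an 11.3 kcal/mol reaction energy in electronic energy between the separate, relaxed molecules of the two sides at B3LYP-D3(BJ)/def2-SVP in the gas phase. The first single point gives an 11.1 kcal/mol reaction energy in electronic energy between the separate, relaxed molecules of the two sides at M06-2X/def2-TZVP//B3LYP-D3(BJ)/def2-SVP in the gas phase. The second gives a 10.7 kcal/mol reaction energy in electronic energy between the separate, relaxed molecules of the two sides at ωB97M-V/def2-TZVP//B3LYP-D3(BJ)/def2-SVP in the gas phase.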